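Which groups sit on the atoms that react? The drawing has to settle that before anything else: `CC[C@:7](CC(F)(F)F)([CH2:8]C)[S@@:3](C)=[O:4]>>CC/[C:7](CC(F)(F)F)=[CH:8]/C.C[S:3][OH:4]`. C7 carries an ethyl arm, a trifluoroethyl arm, C8 and S3, so it bears no hydrogen of its own. C8 carries a methyl group, a second hydrogen and H8. S3 carries a methyl group and the doubly bonded O4. The trifluoromethyl group stands one carbon away from C7.

What must change? The H8-C8 bond breaks, the C7-S3 bond breaks and the H8-O4 bond forms, and C8-C7 rises to a double bond while S3-O4 drops to a single bond. The right-hand side shows the two products: the alkene `C/[CH:8]=[C:7](/CC)CC(F)(F)F` and `C[S:3][OH:4]`, where S3 keeps its methyl group and O4 now holds the former H8. As drawn, from left to right, this step is a sulfoxide syn elimination.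

What could be said from the structures alone? The forecaster reasoned that a tertiary carbon at C7 should eliminate more easily than a secondary or primary one. It expected the trisubstituted alkene to ease the step as well. The forecaster judged that the trifluoromethyl group should contribute little electronically. The forecaster argued that the step would trade a carbon-sulfur bond and a carbon-hydrogen bond for a strong oxygen-hydrogen bond and a carbon-carbon pi bond. It expected the products to lie above the reactant in electronic energy.

How high is the climb, and what exactly does the figure count? Unless something else is named, barriers are counted from the reactant at its lowest located minimum and given in electronic energy, in the gas phase, at ωB97M-V/def2-TZVP//B3LYP-D3(BJ)/def2-SVP. The calculation finds a barrier of 33.0 kcal/mol in electronic energy above the reactant at its lowest located minimum at ωB97M-V/def2-TZVP//B3LYP-D3(BJ)/def2-SVP in the gas phase. The blind forecast of 26.0 kcal/mol for the barrier in electronic energy above the reactant at its lowest located minimum at ωB97M-V/def2-TZVP//B3LYP-D3(BJ)/def2-SVP in the gas phase was 7.0 kcal/mol too low.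

What happens to that figure when the structures stay fixed and only the energy evaluation changes? One set of structures, the saddle point and the minima on both sides as optimised at B3LYP-D3(BJ)/def2-SVP, gives a barrier in electronic energy above the reactant at its lowest located minimum in the gas phase of 21.5 kcal/mol at B3LYP-D3(BJ)/def2-SVP, 24.3 kcal/mol at B3LYP-D3(BJ)/6-31G(d), 27.8 kcal/mol at M06-2X/6-311+G(d,p), 32.5 kcal/mol at ωB97X-D/def2-TZVP and 33.0 kcal/mol at ωB97M-V/def2-TZVP. A comparison needs a fixed reference, and the level that made the structures supplies one. For one comparison, set against B3LYP-D3(BJ)/def2-SVP, B3LYP-D3(BJ)/6-31G(d)//B3LYP-D3(BJ)/def2-SVP raises the barrier, counted from the reactant at its lowest located minimum, by 2.8 kcal/mol; both barriers are in electronic energy in the gas phase. For a second, set against B3LYP-D3(BJ)/def2-SVP, M06-2X/6-311+G(d,p)//B3LYP-D3(BJ)/def2-SVP raises the barrier, counted from the reactant at its lowest located minimum, by 6.3 kcal/mol; both barriers are in electronic energy in the gas phase. For a third, set against B3LYP-D3(BJ)/def2-SVP, ωB97X-D/def2-TZVP//B3LYP-D3(BJ)/def2-SVP raises the barrier, counted from the reactant at its lowest located minimum, by 11.0 kcal/mol; both barriers are in electronic energy in the gas phase.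

Where does the step lead, and which two ends are being compared? The path closes with a reaction energy that comes to -4.2 kcal/mol in electronic energy between the minima at the two ends of the path at B3LYP-D3(BJ)/def2-SVP in the gas phase. The same path carries a reaction energy that comes to 5.1 kcal/mol in electronic energy between the minima at the two ends of the path at ωB97M-V/def2-TZVP//B3LYP-D3(BJ)/def2-SVP in the gas phase. The last count comes to a reaction energy that comes to 12.7 kcal/mol in electronic energy between the separate, relaxed molecules of the two sides at ωB97M-V/def2-TZVP//B3LYP-D3(BJ)/def2-SVP in the gas phase. The blind forecast of 3.0 kcal/mol for the reaction energy in electronic energy between the separate, relaxed molecules of the two sides at ωB97M-V/def2-TZVP//B3LYP-D3(BJ)/def2-SVP in the gas phase was 9.7 kcal/mol too low.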